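A: Given `CC(C)(C)C[C:3]1(C)[O:5][NH:2]1>>CC(C)(C)C/[C:3](C)=[NH+:2]\[O-:5]`, the forecaster thought of a ring opening.

B: What can anyone read off the drawing?

A: The reactant has a three-membered ring of C3, N2 and O5, with one hydrogen on N2. On the right the ring is open: C3-O5 breaks, C3-N2 rises to a double bond, and the formal charges stand on N2 and O5.

B: What did the forecaster make of the electrons?

A: It pictured the lone pair on N2 building the double bond to C3. The forecaster reasoned that O5 would keep the electron pair.

B: And the groups on C3?

A: C3 carries a methyl group and a neopentyl group. The forecaster expected these two alkyl groups to stabilise positive character at C3 in the transition state.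

B: What stood against that help?

A: The forecaster judged a carbon-oxygen single bond costly to break. It also reasoned that the charge separation in the product would go unscreened. The forecaster concluded that the barrier would stay under a simple bond dissociation.

B: What shape did it give the saddle point?

A: The forecaster expected C3-O5 to stretch beyond a normal single bond and stop short of the open product. It expected a central transition state.

B: Then to the calculation. How high is the climb?

A: First the convention: barriers are counted from the minimum at the reactant end of the path; unless something else is named they are given in electronic energy, in the gas phase, at ωB97M-V/def2-TZVP//B3LYP-D3(BJ)/def2-SVP. On the geometries optimised at B3LYP-D3(BJ)/def2-SVP, the saddle point's and those of the minima on both sides, the barrier in electronic energy above the minimum at the reactant end of the path in the gas phase comes to 42.0 kcal/mol at B3LYP-D3(BJ)/def2-SVP, 48.2 kcal/mol at M06-2X/def2-TZVP and 44.9 kcal/mol at ωB97M-V/def2-TZVP. The blind forecast of 28.0 kcal/mol for the barrier in electronic energy above the minimum at the reactant end of the path at ωB97M-V/def2-TZVP//B3LYP-D3(BJ)/def2-SVP in the gas phase was 16.9 kcal/mol too low.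

B: And the far end of the path?

A: Next comes a -5.9 kcal/mol reaction energy in electronic energy between the minima at the two ends of the path at ωB97M-V/def2-TZVP//B3LYP-D3(BJ)/def2-SVP in the gas phase.

B: Now the breaking bond, at both points of the path.

A: The optimised structures have C3-O5 measuring 1.41 Å at the reactant end of the path and C3-O5 measuring 2.04 Å at the transition state. On that distance, the forecast of 1.95 Å for C3-O5 was 0.09 Å too short, which counts as a hit.

B: And the electrons at the saddle point?

A: A word on the terms: charges are IAO charges and bond orders are Wiberg bond orders in the IAO basis, at B3LYP-D3(BJ)/def2-SVP. The computed structure has a C3-O5 bond order of 0.41 at the transition state, a C3-N2 bond order of 1.33 and an N2-O5 bond order of 1.03.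

B: How far has the breaking bond come?

A: C3-O5 stands at 89% of its change in bond order. As for the place of the saddle point on the path, the blind forecast that the transition state would be central does not hold: the saddle point is late.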